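Here are the bonds that have to be made and broken in `COC(=O)O[CH:9]=[CH2:5].CC(C)[C:6](=[O:10])[O:1][OH:4]>>COC(=O)O[C@H:9]1[CH2:5][O:4]1.CC(C)[C:6]([OH:10])=[O:1]`: C5-O4, C9-O4 and H4-O10 form, while O4-H4 and O4-O1 break. Follow O4 as you read the drawing. In the peracid `CC(C)[C:6](=[O:10])[O:1][OH:4]` it carries H4 and is joined to O1, and in `COC(=O)O[C@H:9]1[CH2:5][O:4]1` it bridges C5 and C9 in a three-membered ring. H4 ends up on O10, which gives the carboxylic acid `CC(C)[C:6](=[O:1])[OH:10]`. C5-C9 drops to a single bond, O1-C6 rises to a double bond and C6-O10 drops to a single bond.

The step drawn here, read from left to right, is an epoxidation of an alkene by a peracid (the Prilezhaev reaction).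

The structures of the saddle point and of the minima on both sides were optimised at B3LYP-D3(BJ)/def2-SVP, and each other level you meet in this case is a single point on those structures. How high is the barrier at each level? What does moving from the optimisation level to another one do to it? And what becomes of the reaction energy?

Barriers are counted from the separated molecules; unless something else is named they are given in electronic energy, in the gas phase, at B3LYP-D3(BJ)/def2-SVP.

Take the level with the same basis set and another functional. What does it do to the barrier? In the calculation, set against B3LYP-D3(BJ)/def2-SVP, ωB97X-D/def2-SVP//B3LYP-D3(BJ)/def2-SVP raises the barrier, counted from the separated molecules, by 10.3 kcal/mol, both in electronic energy in the gas phase. Now keep the functional of that level and swap the basis set. Set against B3LYP-D3(BJ)/def2-SVP, ωB97X-D/6-311+G(d,p)//B3LYP-D3(BJ)/def2-SVP raises the barrier, counted from the separated molecules, by 8.5 kcal/mol, both in electronic energy in the gas phase. And the third level, with another functional and another basis set again? Set against B3LYP-D3(BJ)/def2-SVP, ωB97M-V/def2-TZVP//B3LYP-D3(BJ)/def2-SVP raises the barrier, counted from the separated molecules, by 11.4 kcal/mol, both in electronic energy in the gas phase.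

With the shifts in hand, how high is the barrier itself? The optimisation level carries a barrier of 14.4 kcal/mol above the separated molecules, in electronic energy at B3LYP-D3(BJ)/def2-SVP in the gas phase. In the same order, the first single point gives a barrier of 24.7 kcal/mol above the separated molecules, in electronic energy at ωB97X-D/def2-SVP//B3LYP-D3(BJ)/def2-SVP in the gas phase. The second brings a barrier of 22.9 kcal/mol above the separated molecules, in electronic energy at ωB97X-D/6-311+G(d,p)//B3LYP-D3(BJ)/def2-SVP in the gas phase. For the third you get a barrier of 25.8 kcal/mol above the separated molecules, in electronic energy at ωB97M-V/def2-TZVP//B3LYP-D3(BJ)/def2-SVP in the gas phase.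

Now the reaction energies, level by level in that order. The optimisation level carries a -48.0 kcal/mol reaction energy between the separate, relaxed molecules of the two sides, in electronic energy at B3LYP-D3(BJ)/def2-SVP in the gas phase. The first single point gives a -54.0 kcal/mol reaction energy between the separate, relaxed molecules of the two sides, in electronic energy at ωB97X-D/def2-SVP//B3LYP-D3(BJ)/def2-SVP in the gas phase. The second brings a -52.4 kcal/mol reaction energy between the separate, relaxed molecules of the two sides, in electronic energy at ωB97X-D/6-311+G(d,p)//B3LYP-D3(BJ)/def2-SVP in the gas phase. For the third you get a -50.1 kcal/mol reaction energy between the separate, relaxed molecules of the two sides, in electronic energy at ωB97M-V/def2-TZVP//B3LYP-D3(BJ)/def2-SVP in the gas phase.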